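What can be said of this step with nothing but the drawing in hand? The reactant `C[N:4]1N[C:3](=O)[CH2:7][C@@H:5]1C` is a ring of five atoms. N4 carries a methyl group and is joined to a second nitrogen, which bears a hydrogen. That nitrogen is joined to C3, the carbonyl carbon. C7 is a methylene group next to C3, and C5 carries a methyl group and a hydrogen and is joined to N4. The products are `C[CH:5]=[CH2:7]` and `C[N:4]1N[C:3]1=O`, the second a ring of three atoms. To get there, C7-C3 breaks, C5-N4 breaks, and N4-C3 forms, while C5-C7 rises to a double bond. The reacting atoms N4, C3, C7 and C5 make up a ring of four atoms at the transition state.

What would one expect from that alone? The forecaster reasoned that a small ring built from a five-membered one should leave the product side high in energy, so the transition state should be late. The forecaster thought that C5-N4 would be the natural point of weakness, since C5 is a secondary carbon and the lone pair on N4 could steady what is left behind. It reasoned that giving up C7-C3 should pay only once N4 swings in toward C3. The forecaster therefore expected C5-N4 to change before N4-C3, and it expected a path in two stages over a single saddle point. The forecaster argued that two single bonds would have to be sacrificed, so the barrier should be very high.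

Before any of that is tested, two conventions have to be known. On the energies: unless something else is named, an energy here is an electronic energy at B3LYP-D3(BJ)/def2-SVP in the gas phase, and a barrier is counted from the minimum at the reactant end of the path. On the electronic measures: the charges are IAO charges and the bond orders are of Wiberg's kind, in the IAO basis.

Where do the three bonds stand on the way up, and what has been paid by then? The thing to look at is the distance from N4 to the carbonyl carbon, set beside the two ring bonds: 25% into the stretch of the path in which the bonds change, the electronic energy at B3LYP-D3(BJ)/def2-SVP in the gas phase stands at 61.5 kcal/mol above the minimum at the reactant end of the path; N4-C3 is 1.77 Å long (bond order 0.35), C7-C3 is 1.57 Å long (0.90), C5-N4 is 1.76 Å long (0.79).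

How high is the top? The computed path reaches a barrier of 92.7 kcal/mol in electronic energy above the minimum at the reactant end of the path at B3LYP-D3(BJ)/def2-SVP in the gas phase. A single-point energy on the same geometry yields a barrier of 95.7 kcal/mol in electronic energy above the minimum at the reactant end of the path at ωB97M-V/def2-TZVP//B3LYP-D3(BJ)/def2-SVP in the gas phase. As to the height, the blind forecast of 62.0 kcal/mol for the barrier in electronic energy above the minimum at the reactant end of the path at B3LYP-D3(BJ)/def2-SVP in the gas phase was 30.7 kcal/mol too low.

Where on the path does that top lie? The transition state lies at 65% of the stretch of the path in which the bonds change. On its position, the blind forecast that the transition state would be late holds: judged by how far the bond changes have come, the transition state is late.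

Which bond has to be asked about next? The bond to the methylene group and the new bond to nitrogen both end at C3. For this pair the calculation is clear: along the path C7-C3 lags behind N4-C3. For the other pair, the two bonds at N4, the blind forecast that C5-N4 would change before N4-C3 along the path has the numbers leaning against it: on the way up they put N4-C3 ahead, though not by enough on every measure for a firm call.

Does the path show separate phases? The forecast that the path would run in two stages does not hold: the path runs in one stage.

What remains to be checked is the product end. There the propene fragment and the three-membered ring are looked at through the same three distances: 100% into the stretch of the path in which the bonds change, the electronic energy at B3LYP-D3(BJ)/def2-SVP in the gas phase stands at 72.8 kcal/mol above the minimum at the reactant end of the path; N4-C3 is 1.39 Å long (bond order 0.97), C7-C3 is 2.42 Å long (0.05), C5-N4 is 2.42 Å long (0.03).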